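Which bonds between labelled atoms have to be made and broken in `C[N:4]1[CH2:8][CH2:3][C:9]1=O>>C[N:4]=[C:9]=O.[CH2:8]=[CH2:3]`?

The step drawn here, read from left to right, is a [2+2] cycloreversion of a beta-lactam to an alkene and an isocyanate.

What does the left side hold? A single molecule, `C[N:4]1[CH2:8][CH2:3][C:9]1=O`, with a four-membered lactam ring. The ring runs from N4 to C8, on to C3, on to C9 and back to N4.

What stands at the reacting atoms? N4 carries a methyl group, and C9 carries a doubly bonded oxygen. C3 and C8 are methylene carbons, each with two hydrogens.

What does the right side hold? Two molecules: methyl isocyanate, `CN=C=O`, and ethene, `C=C`.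

What is gone, and what is new? C3-C9 and C8-N4 break. C3-C8 rises to a double bond in ethene. N4-C9 rises to a double bond in the isocyanate, where C9 has two double bonds, one to N4 and one to oxygen.

The comparison is of electronic energies in the gas phase; the two levels differ in how the energy is computed, not in the structures: the geometries are those of B3LYP-D3(BJ)/def2-SVP; reaction energies are differences between the separate, relaxed molecules of the two sides.

For this step the calculation gives a reaction energy of 19.4 kcal/mol at B3LYP-D3(BJ)/def2-SVP and of 13.0 kcal/mol at B3LYP-D3(BJ)/def2-TZVP: a shift of -6.4 kcal/mol.

Among the 46 steps counted for this class, the same change of level shifts the reaction energy by -6.6 kcal/mol in the median, by -7.4 kcal/mol to -6.4 kcal/mol in eight of ten; this step, one of those counted, lies at the upper end of that span.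

For a further step in this class, take 6.6 kcal/mol off its reaction energy at B3LYP-D3(BJ)/def2-SVP to estimate the one at B3LYP-D3(BJ)/def2-TZVP, give or take 0.8 kcal/mol, that span's farthest reach from its median; the margin is on the shift between the two levels alone, not on how accurate either level is.

Worked on this step, 19.4 kcal/mol less 6.6 kcal/mol makes 12.8 kcal/mol; at B3LYP-D3(BJ)/def2-TZVP the calculation gives 13.0 kcal/mol; the difference, 0.2 kcal/mol, is inside the margin.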